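Student: My notes quote several barriers for this one cycloaddition; which number is "the barrier"?

Tutor: Look at the two molecules before any number. The diene `F/[CH:9]=[CH:4]/[CH:3]=[CH2:1]` carries a fluorine on C9, while C1 at the other end is a plain methylene carbon. The alkene `COC(=O)[C:5](Cl)=[CH2:7]` carries both a chlorine and the methyl ester group on C5, and C7 is an unsubstituted methylene carbon. In the product `COC(=O)[C@:5]1(Cl)[C@H:9](F)[CH:4]=[CH:3][CH2:1][CH2:7]1`, C1-C7 is a new bond and C9-C5 is a new bond, so a six-membered ring closes. C3-C4 rises to a double bond. C1-C3 drops to a single bond, C4-C9 drops to a single bond, and C7-C5 drops to a single bond. At the transition state the reacting atoms form a ring of six atoms, endo, with the diene s-cis.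

That is one saddle point. How high does it lie, and above what? A convention comes before any energy: the level is ωB97M-V/def2-TZVP//B3LYP-D3(BJ)/def2-SVP in the gas phase and the energies are given in electronic energy, unless something else is named; a barrier is counted from the separated molecules. On that footing the computed climb is a 16.4 kcal/mol barrier in electronic energy above the separated molecules at ωB97M-V/def2-TZVP//B3LYP-D3(BJ)/def2-SVP in the gas phase.

Now the starting point of the count. The two partners can settle into a complex on the way to the saddle point, and the count may start there. The same saddle point then stands as a 19.4 kcal/mol barrier in electronic energy above the complex of the two partners at ωB97M-V/def2-TZVP//B3LYP-D3(BJ)/def2-SVP in the gas phase.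

How far apart do the two zeros lie at the geometry's own level? There, counted from the complex of the two partners the barrier in electronic energy at B3LYP-D3(BJ)/def2-SVP in the gas phase is 5.9 kcal/mol higher than counted from the separated molecules. The depth of the complex is no sharp number here: in a double-zeta basis close partners borrow each other's basis functions, and that lowers both the complex and the transition state by a few kcal/mol against the separated molecules.

What do other levels give for the same geometries? Side by side, with the saddle point and the minima on both sides kept as optimised at B3LYP-D3(BJ)/def2-SVP, the barrier in electronic energy above the separated molecules in the gas phase comes to 8.0 kcal/mol at B3LYP-D3(BJ)/def2-SVP, 18.2 kcal/mol at B3LYP/6-31G(d), 8.2 kcal/mol at B3LYP-D3(BJ)/6-31G(d), 12.7 kcal/mol at ωB97X-D/def2-SVP and 16.4 kcal/mol at ωB97M-V/def2-TZVP. Each can also be set against the geometry's own level. For one of them, going from B3LYP-D3(BJ)/def2-SVP to B3LYP/6-31G(d)//B3LYP-D3(BJ)/def2-SVP, in electronic energy in the gas phase, raises the barrier, counted from the separated molecules, by 10.1 kcal/mol. For the next, going from B3LYP-D3(BJ)/def2-SVP to B3LYP-D3(BJ)/6-31G(d)//B3LYP-D3(BJ)/def2-SVP, in electronic energy in the gas phase, moves the barrier, counted from the separated molecules, by 0.2 kcal/mol, which counts as about the same. And going from B3LYP-D3(BJ)/def2-SVP to ωB97X-D/def2-SVP//B3LYP-D3(BJ)/def2-SVP, in electronic energy in the gas phase, raises the barrier, counted from the separated molecules, by 4.6 kcal/mol.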